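`C#[C:4][N+:6]([O-:1])=[C:7](C)C`

A: Start with the bonds. O1-C4 forms and N6-C4 breaks. Written out, the step is `C#[C:4][N+:6]([O-:1])=[C:7](C)C>>C#[C:4][O:1][N:6]=[C:7](C)C`.

B: Then the ethynyl group is what moves. In `C#[C:4][N+:6]([O-:1])=[C:7](C)C` C4 is bonded to N6, and N6 also carries O1 and the double bond to C7. Where does C4 end up?

A: On O1. In `C#[C:4][O:1][N:6]=[C:7](C)C` the chain runs C4, O1, N6, C7. The formal charges on N6 and O1 of the starting structure are gone in the product. C7 keeps its two methyl groups on both sides, and the terminal alkyne carbon is a spectator.

B: O1 and C4 are both attached to N6 at the start, so the migrating carbon passes between two neighbouring atoms. How high is the saddle point for that, and on which side of the path does the energy end?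

A: A convention comes ahead of any value: energies are given in electronic energy at B3LYP-D3(BJ)/def2-SVP in the gas phase, unless something else is named, and a barrier is counted from the minimum at the reactant end of the path. The saddle point and both minima were optimised there, and every other level is a single point on those structures.

B: Good. What does the geometry's own level give for the climb?

A: For this migration the calculation finds a barrier in electronic energy above the minimum at the reactant end of the path at B3LYP-D3(BJ)/def2-SVP in the gas phase that comes to 49.4 kcal/mol. Between the two ends it has a reaction energy of -7.7 kcal/mol in electronic energy between the minima at the two ends of the path at B3LYP-D3(BJ)/def2-SVP in the gas phase.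

B: Now the same functional and basis set with the dispersion term left off. What comes out?

A: There the step has a barrier in electronic energy above the minimum at the reactant end of the path at B3LYP/def2-SVP//B3LYP-D3(BJ)/def2-SVP in the gas phase that comes to 48.4 kcal/mol. The matching end-to-end value is a reaction energy of -9.0 kcal/mol in electronic energy between the minima at the two ends of the path at B3LYP/def2-SVP//B3LYP-D3(BJ)/def2-SVP in the gas phase.

B: And the remaining level, which changes functional and basis set at once?

A: For the two minima it yields a reaction energy of -10.1 kcal/mol in electronic energy between the minima at the two ends of the path at M06-2X/def2-TZVP//B3LYP-D3(BJ)/def2-SVP in the gas phase. The climb to the saddle point is a barrier in electronic energy above the minimum at the reactant end of the path at M06-2X/def2-TZVP//B3LYP-D3(BJ)/def2-SVP in the gas phase that comes to 47.7 kcal/mol.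

B: How does that stand against the geometry's own level?

A: As for the shift, going from B3LYP-D3(BJ)/def2-SVP to M06-2X/def2-TZVP//B3LYP-D3(BJ)/def2-SVP, in electronic energy in the gas phase, lowers the barrier, counted from the minimum at the reactant end of the path, by 1.7 kcal/mol.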